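`O[CH:5]=[CH2:7].[O:3]=[NH+:1][O-:9]`

Two new bonds have to be made, C7-O3 and C5-O9, and as drawn no bond has to be cleaved. The partners are the enol `O[CH:5]=[CH2:7]` and the three-atom unit `[O:3]=[NH+:1][O-:9]`, in which N1 carries a formal positive charge and O9 a formal negative one. Each oxygen end of that unit meets one carbon of the alkene. C5, which bears the hydroxyl group, is joined to O9; the methylene carbon C7 is joined to O3. In the drawn structures C5-C7 drops to a single bond, and so does N1-O3. The product `O[CH:5]1[O:9][NH:1][O:3][CH2:7]1` is a saturated ring without formal charges. At the saddle point the reacting atoms form a ring of five atoms: N1, O3, C7, C5 and O9.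

The saddle point and the minima on both sides of it were optimised at B3LYP-D3(BJ)/def2-SVP; every other level treated below is a single point on those structures. What remains open is this: how high is the barrier at the level of the optimisation, and what do the other two levels make of it? On conventions, barriers are counted from the separated molecules; unless something else is named they are given in electronic energy, in the gas phase, at B3LYP-D3(BJ)/def2-SVP.

With the optimisation's own level the step has a barrier of 26.1 kcal/mol in electronic energy above the separated molecules at B3LYP-D3(BJ)/def2-SVP in the gas phase. Next in the order of names, the calculation finds a barrier of 30.1 kcal/mol in electronic energy above the separated molecules at B3LYP/def2-SVP//B3LYP-D3(BJ)/def2-SVP in the gas phase. The third treatment yields a barrier of 30.0 kcal/mol in electronic energy above the separated molecules at M06-2X/def2-TZVP//B3LYP-D3(BJ)/def2-SVP in the gas phase.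

The shifts against the level of the optimisation come in the same order. In electronic energy in the gas phase, the change from B3LYP-D3(BJ)/def2-SVP to B3LYP/def2-SVP//B3LYP-D3(BJ)/def2-SVP raises the barrier, counted from the separated molecules, by 4.0 kcal/mol. In electronic energy in the gas phase, the change from B3LYP-D3(BJ)/def2-SVP to M06-2X/def2-TZVP//B3LYP-D3(BJ)/def2-SVP raises the barrier, counted from the separated molecules, by 3.9 kcal/mol.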